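What sits on the reacting atoms? The drawing says it: `Cc1ccc[n:1]c1.C[C:7]1(C(F)(F)F)[O:5][O:6]1>>Cc1ccc[n+:1]([O-:5])c1.C[C:7](C(F)(F)F)=[O:6]`. C7 closes a three-membered ring with O5 and O6, and it also bears a methyl group and a trifluoromethyl group. N1 stands in a six-membered ring and carries no group of its own. Both ring neighbours of N1 bear hydrogen, and the methyl group sits on the next ring carbon along one side. Which bonds have to change? N1-O5 forms, O5-O6 breaks, O5-C7 breaks, and O6-C7 rises to a double bond. As drawn, from left to right, this step is an oxidation of a pyridine at nitrogen to its N-oxide by a dioxirane.

What could be said before any calculation? The forecaster reasoned that the trifluoromethyl group would make the peroxide oxygens more electrophilic. It reasoned that the ring methyl group would raise the nucleophilicity of N1 by a small amount. The forecaster judged pyridine nitrogen to be a moderate nucleophile. It expected the reactive dioxirane to keep the barrier down. The forecaster reasoned that the weak peroxide bond and the three-membered ring would be given up. It expected the carbonyl at C7 to be a large gain and the N1-O5 bond to be moderate in strength. It concluded that the step would run downhill.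

A barrier means nothing until its terms are fixed. Energies are given in electronic energy at ωB97M-V/def2-TZVP//B3LYP-D3(BJ)/def2-SVP in the gas phase and a barrier is counted from the separated molecules, unless something else is named. On those terms the calculation has a 12.1 kcal/mol barrier in electronic energy above the separated molecules at ωB97M-V/def2-TZVP//B3LYP-D3(BJ)/def2-SVP in the gas phase. The blind forecast of 10.0 kcal/mol for the barrier in electronic energy above the separated molecules at ωB97M-V/def2-TZVP//B3LYP-D3(BJ)/def2-SVP in the gas phase came out 2.1 kcal/mol too low.

Is that bare electronic figure the one to trust? Zero-point energy is the next thing to ask about, and with it the step stands at a 12.3 kcal/mol barrier in electronic energy with zero-point energy above the separated molecules at ωB97M-V/def2-TZVP//B3LYP-D3(BJ)/def2-SVP in the gas phase. Enthalpy comes after that, with a 12.4 kcal/mol barrier in enthalpy above the separated molecules at ωB97M-V/def2-TZVP//B3LYP-D3(BJ)/def2-SVP in the gas phase. The free energy of activation is the free-energy gap between the saddle point and the starting state, the quantity that enters the rate constant. In the harmonic treatment the calculation finds a 24.3 kcal/mol barrier in free energy (harmonic, 1 atm) above the separated molecules at ωB97M-V/def2-TZVP//B3LYP-D3(BJ)/def2-SVP in the gas phase. What rests on the low modes? Treated after Grimme, they give a 25.5 kcal/mol barrier in free energy (low modes after Grimme, 1 atm) above the separated molecules at ωB97M-V/def2-TZVP//B3LYP-D3(BJ)/def2-SVP in the gas phase. And the standard state? With the harmonic treatment, the step comes to a 22.4 kcal/mol barrier in free energy (harmonic, 1 M) above the separated molecules at ωB97M-V/def2-TZVP//B3LYP-D3(BJ)/def2-SVP in the gas phase. The treatment after Grimme yields a 23.6 kcal/mol barrier in free energy (low modes after Grimme, 1 M) above the separated molecules at ωB97M-V/def2-TZVP//B3LYP-D3(BJ)/def2-SVP in the gas phase.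

From where should the count start? The two partners can also rest in a complex at the reactant end of the path. Counted from the complex of the two partners the barrier in electronic energy at B3LYP-D3(BJ)/def2-SVP in the gas phase is 8.2 kcal/mol higher than counted from the separated molecules. Keep basis-set superposition in mind: with a double-zeta basis, partners that sit close use each other's basis functions, so the complex and the saddle point both come out a few kcal/mol too low relative to the separated molecules. What, then, does the count from the complex come to with the energies used so far? The answer is a 17.6 kcal/mol barrier in electronic energy above the complex of the two partners at ωB97M-V/def2-TZVP//B3LYP-D3(BJ)/def2-SVP in the gas phase. The free energy from that complex, in the harmonic treatment, stands at a 19.6 kcal/mol barrier in free energy (harmonic, 1 M) above the complex of the two partners at ωB97M-V/def2-TZVP//B3LYP-D3(BJ)/def2-SVP in the gas phase. With the low modes after Grimme, the figure is an 18.5 kcal/mol barrier in free energy (low modes after Grimme, 1 M) above the complex of the two partners at ωB97M-V/def2-TZVP//B3LYP-D3(BJ)/def2-SVP in the gas phase.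

Where does the step lead? The molecules show a -28.4 kcal/mol reaction energy in electronic energy between the separate, relaxed molecules of the two sides at ωB97M-V/def2-TZVP//B3LYP-D3(BJ)/def2-SVP in the gas phase. The blind forecast of -55.0 kcal/mol for the reaction energy in electronic energy between the separate, relaxed molecules of the two sides at ωB97M-V/def2-TZVP//B3LYP-D3(BJ)/def2-SVP in the gas phase came out 26.6 kcal/mol too low. The path ends with a -33.8 kcal/mol reaction energy in electronic energy between the minima at the two ends of the path at ωB97M-V/def2-TZVP//B3LYP-D3(BJ)/def2-SVP in the gas phase. The same path has a -39.6 kcal/mol reaction energy in electronic energy between the minima at the two ends of the path at B3LYP-D3(BJ)/def2-SVP in the gas phase.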